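Let us put the step on the board and look at it for a while: `Cc1ccc(/[CH:3]=[S+:8]/[O-:6])cc1.C[C:5]#[C:9]Br>>Cc1ccc([C@@H:3]2[S:8][O:6][C:5](C)=[C:9]2Br)cc1`.

The forecaster thought of the sulfine as a three-atom dipole, with C3 and O6 as its two ends. The step drawn here, read from left to right, is a 1,3-dipolar cycloaddition of a sulfine (a thiocarbonyl oxide) to an alkyne. Partner A is `Cc1ccc(/[CH:3]=[S+:8]/[O-:6])cc1`, which bears C3, O6 and S8, and partner B is `C[C:5]#[C:9]Br`, which bears C5 and C9.

Let us read the drawing with care. On the left, C3 carries a hydrogen and an aryl ring with a methyl group at its far side. C3 is double-bonded to S8, which bears a formal plus charge, and S8 is joined to O6, which bears a formal minus charge. The alkyne has a triple bond between C5 and C9, with the methyl group on C5 and the bromine on C9. On the right we count a five-membered ring of C3, S8, O6, C5 and C9, with a double bond between C5 and C9. C3-C9 and O6-C5 are the two bonds that form, and C3-S8 drops to a single bond.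

Now we stay with the forecaster for a moment and see how it reasoned from these drawings alone. It thought that the oxygen-carbon bond would have a greater distance to travel toward its final short length. The forecaster reasoned that a carbon-oxygen bond would be intrinsically shorter than a carbon-carbon one. The two forming distances should therefore be fairly similar in absolute terms. The carbon-carbon contact was expected to be slightly longer.

For the barrier, the forecaster argued that an alkyne would be a mediocre partner for such a dipole. It reasoned that the linear geometry would have to bend and that a strong triple bond would have to be disrupted. It thought that the sulfine would have to twist its oxygen out of the planar arrangement. The forecaster assumed that the loss of translational and rotational freedom would already be paid in the complex. It concluded that the barrier should mainly reflect bond reorganization.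

For the look of the transition state, the forecaster reasoned that the alkyne would be only partly distorted and that both bonds would still be long. It concluded that the transition state should be central, roughly midway along the path.

With that on the board, we turn to the calculation. What follows is free energy (harmonic, 1 M) at M06-2X/def2-TZVP on geometries from B3LYP-D3(BJ)/def2-SVP in the gas phase wherever nothing else is named, with each barrier counted from the complex of the two partners. The bond orders are of Wiberg's kind, in the IAO basis and the charges are IAO charges, at B3LYP-D3(BJ)/def2-SVP. The saddle point has a single imaginary frequency of 389i cm-1. The path runs in one stage.

Let us take the two contacts one at a time, starting with the new carbon-carbon bond. The optimised structure has C3-C9 at 2.27 Å at the transition state. The forecast of 2.20 Å for C3-C9 was 0.07 Å too short, which counts as a hit. Now the carbon-oxygen contact, where the same structure has O6-C5 at 2.18 Å. The forecast of 2.08 Å for O6-C5 was 0.10 Å too short, which counts as a hit. In the finished ring we find C3-C9 at 1.51 Å at the product end of the path and O6-C5 at 1.36 Å. The motion across the saddle point comes next: C3-C9 makes up 59% of the stretching of the two forming bonds in the imaginary mode, and O6-C5 makes up 41% of the stretching of the two forming bonds in the imaginary mode.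

What do the orbitals of the two partners look like? On one side we write the HOMO of partner A at -6.1 eV at B3LYP-D3(BJ)/def2-SVP and the LUMO of partner A at -2.5 eV at B3LYP-D3(BJ)/def2-SVP. On the other we write the HOMO of partner B at -6.9 eV at B3LYP-D3(BJ)/def2-SVP and the LUMO of partner B at 0.3 eV at B3LYP-D3(BJ)/def2-SVP. The gap from the HOMO of partner B to the LUMO of partner A at B3LYP-D3(BJ)/def2-SVP, 4.4 eV, is smaller than the gap from the HOMO of partner A to the LUMO of partner B at B3LYP-D3(BJ)/def2-SVP, 6.4 eV. And where does the charge sit? The saddle point has a net charge of -0.01 e on partner A at the transition state and a net charge of 0.01 e on partner B at the transition state.

Now the energy. We write the climb on the board as a 28.4 kcal/mol barrier in free energy (harmonic, 1 M) above the complex of the two partners at M06-2X/def2-TZVP//B3LYP-D3(BJ)/def2-SVP in the gas phase. The blind forecast of 26.0 kcal/mol for the barrier in free energy (harmonic, 1 M) above the complex of the two partners at M06-2X/def2-TZVP//B3LYP-D3(BJ)/def2-SVP in the gas phase was 2.4 kcal/mol too low. For the step as a whole we note a reaction energy in free energy (harmonic, 1 M) between the minima at the two ends of the path at M06-2X/def2-TZVP//B3LYP-D3(BJ)/def2-SVP in the gas phase that comes to -43.8 kcal/mol.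

One question remains: how far have the bonds come at the saddle point? The two new contacts stand at C3-C9 with a bond order of 0.30 at the transition state and O6-C5 with a bond order of 0.26. Among the bonds of the old framework we read C3-S8 with a bond order of 1.30, C9-C5 with a bond order of 2.41 and S8-O6 with a bond order of 1.15. C3-C9 has made 30% of its change in bond order, and O6-C5 has made 25% of its change in bond order. The two forming bonds have made 27% of their change in bond order on average. As for the look of the saddle point, the blind forecast that the transition state would be central does not hold: the transition state is early.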